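Exam question: follow the reaction `O=CC[C:4](CC=O)=[O+:6][O-:8].COCC[OH:7]>>COCC[O:7][C:4](CC=O)(CC=O)[O:6][OH:8]` along its path from the reactant end and state its barrier.

At the reactant end every bond stands as drawn in the two partners. In the carbonyl oxide `O=CC[C:4](CC=O)=[O+:6][O-:8]`, C4 carries two identical side chains, each a methylene group bearing an aldehyde group, and a double bond to O6. O6 holds a positive formal charge, and O8, bonded to O6, holds a negative one. In the alcohol `COCC[OH:7]`, O7 carries H7 and a two-carbon chain that ends in a methoxy group. As drawn, from left to right, this step is an addition of the O-H bond of a single water or alcohol molecule across a carbonyl oxide, computed in the gas phase.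

Comparing the two sides of the drawing gives the changes. O7 is bonded to C4 on the right, so C4-O7 forms. H7 moves from O7 to O8, so O7-H7 breaks and O8-H7 forms. Two bonds form and one breaks. C4-O6 drops to a single bond, and O6 stays bonded to O8. In `COCC[O:7][C:4](CC=O)(CC=O)[O:6][OH:8]`, C4 carries four single bonds, to O7, to O6 and to the two side chains, and neither O6 nor O8 holds a formal charge. The aldehyde groups, the methylene groups and the methoxy group appear unchanged on both sides.

Along the path the bonds change in one stage. Bond orders are Wiberg bond orders in the IAO basis. The setting, unless another is named: electronic energy, B3LYP-D3(BJ)/def2-SVP, the gas phase, with a barrier measured from the complex of the two partners.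

The bonds to read are C4-O7, O8-H7 and O7-H7. In the calculation, 5% into the stretch of the path in which the bonds change, the electronic energy at B3LYP-D3(BJ)/def2-SVP in the gas phase stands at 7.4 kcal/mol above the complex of the two partners; C4-O7 is 2.25 Å long (bond order 0.14), O8-H7 is 1.67 Å long (0.15), O7-H7 is 1.00 Å long (0.72).

Where does the transition state lie? On the computed path, 35% of the stretch of the path in which the bonds change lies before the transition state.

How high does it stand? The climb to it comes out as a barrier that comes to 9.7 kcal/mol above the complex of the two partners, in electronic energy at B3LYP-D3(BJ)/def2-SVP in the gas phase. Beside it stands a barrier that comes to 8.8 kcal/mol above the complex of the two partners, in electronic energy at ωB97M-V/def2-TZVP//B3LYP-D3(BJ)/def2-SVP in the gas phase.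

Is this transition state early or late? Early or late is judged here by the bond orders: on average the three forming and breaking bonds have come 29% of their way at the transition state (early under 40%, late over 60%), which makes it early; the place on the way, in per cent of the stretch, is a second measure.

Then look again at C4-O7, O8-H7 and O7-H7. Along the computed path, 74% into the stretch of the path in which the bonds change, the electronic energy at B3LYP-D3(BJ)/def2-SVP in the gas phase stands at 6.8 kcal/mol below the complex of the two partners; C4-O7 is 1.70 Å long (bond order 0.74), O8-H7 is 1.00 Å long (0.73), O7-H7 is 1.61 Å long (0.14). The point at 74% of that stretch is not the path's end: its energy stands 24.8 kcal/mol above the minimum at the product end of the path. This step has a -31.6 kcal/mol reaction energy between the minima at the two ends of the path, in electronic energy at B3LYP-D3(BJ)/def2-SVP in the gas phase.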